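A: Start with the structure, `[H]/N=[C:7](N)/[C:8](=N\[H])[C:9](/N)=[N:6]/C`. C8 carries an imino group and sits between two carbons, C7 and C9. C7 bears an amino group and an imino group. C9 bears an amino group and is doubly bonded to N6, which carries the methyl group.

B: And the product?

A: `[H]/N=[C:7](\N)[N:6](C)[C:9](N)=[C:8]=N`. C7 has moved with its two nitrogen groups onto N6, next to the methyl group. C8 is now doubly bonded both to C9 and to its own nitrogen.

B: So which bonds must change?

A: C7-N6 forms and C8-C7 breaks. As drawn, C9-C8 rises to a double bond and C9-N6 drops to a single bond. The reacting atoms C7, C8, C9 and N6 make a ring of four atoms at the transition state.

B: What would one expect from the structures alone?

A: The forecaster reasoned that C7 would have to give up its bond to C8 before it could reach N6. It thought the geometry would not allow a tight bridged arrangement over C9. The forecaster pictured the old bond stretching, and it pictured C7 swinging in to N6 only afterwards.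

B: With an intermediate between?

A: The forecaster pictured a staggered path over one saddle point. It reasoned that the nitrogen groups on both fragments should spread the developing charge and soften the barrier. The forecaster judged the product to be the costlier structure, so it expected a late transition state.

B: Fine. Before any figures, the conventions?

A: For the energies, the level is B3LYP-D3(BJ)/def2-SVP in the gas phase and the energies are given in electronic energy, unless something else is named; a barrier is counted from the minimum at the reactant end of the path. For the bonds, by bond order is meant the Wiberg bond order in the IAO basis.

B: Then follow the path. Where do C7 and its two partners stand on the way up?

A: The calculation gives a point where C7 can be seen between C8 and N6: at 25% of the stretch of the path in which the bonds change the electronic energy at B3LYP-D3(BJ)/def2-SVP in the gas phase is 66.1 kcal/mol above the minimum at the reactant end of the path, with C7-N6 at 1.70 Å (bond order 0.54), C8-C7 at 1.70 Å (0.76). C7 is held close to both partners here, so the guess that the geometry would not allow a tight bridged arrangement does not hold.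

B: And the top of the path?

A: The calculation gives a barrier of 69.5 kcal/mol in electronic energy above the minimum at the reactant end of the path at B3LYP-D3(BJ)/def2-SVP in the gas phase. A second level on the same geometry gives a barrier of 66.7 kcal/mol in electronic energy above the minimum at the reactant end of the path at ωB97M-V/def2-TZVP//B3LYP-D3(BJ)/def2-SVP in the gas phase.

B: How does that sit against the forecast value?

A: On the height: the blind forecast of 47.0 kcal/mol for the barrier in electronic energy above the minimum at the reactant end of the path at B3LYP-D3(BJ)/def2-SVP in the gas phase came out 22.5 kcal/mol too low.

B: Where along the bond changes does the saddle point lie?

A: In the calculation the transition state comes at 37% of the stretch of the path in which the bonds change. On its position: the blind forecast that the transition state would be late does not hold: judged by how far the bond changes have come, the transition state is central.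

B: Now the sequence of the two bonds at C7. What can be said?

A: On the sequence: the forecast that C8-C7 would change before C7-N6 along the path has the numbers leaning against it: they put C7-N6 ahead, though not by enough on every measure for a firm call.

B: And the shape of the path as a whole?

A: On the shape: the forecast that the path would run in two stages holds: the path runs in two stages through a single transition state, with no minimum between them.

B: Then look at the product end. What is left between C7 and C8 there, and what does the energy do?

A: At the close of the stretch the calculation places C7 on N6: at 99% of the stretch of the path in which the bonds change the electronic energy at B3LYP-D3(BJ)/def2-SVP in the gas phase is 46.7 kcal/mol above the minimum at the reactant end of the path, with C7-N6 at 1.43 Å (bond order 0.97), C8-C7 at 2.86 Å (0.01).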